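In `O=[N+]([O-])[c:4]1[cH:1][cH:9][cH:6][c:7]([O:12][CH2:11][CH:8]=[CH2:3])[cH:10]1` the six-membered carbocycle carries two substituents: a nitro group on C4 and an allyloxy group on C7, with the unsubstituted C10 between them. The ether oxygen O12 is joined to the methylene C11, which leads through C8 to the terminal methylene C3. On the other side of C7 lies C6, a ring carbon bearing only hydrogen. The product `O=[N+]([O-])[C:4]1=[CH:10][C:7](=[O:12])[C@H:6]([CH2:3][CH:8]=[CH2:11])[CH:9]=[CH:1]1` holds the allyl group on C6, attached through C3, and a carbonyl group at C7.

Reading one structure against the other, C6-C3 forms and O12-C11 breaks. C7-O12 rises to a double bond, as does C11-C8, while C8-C3 drops to a single bond. The ring of the product is drawn as a cyclohexadienone, with double bonds at C9-C1 and C4-C10. At the saddle point six of the labelled atoms form a ring in a chair shape, and a bond that changes lies outside that ring. The saddle point and the minima on both sides were optimised at B3LYP-D3(BJ)/def2-SVP; every other level enters as a single point on those geometries.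

Two questions are open. How high is the barrier of this step? By how much does the number differ when these other levels are applied to this saddle point?

A convention comes before any energy: unless something else is named, an energy here is an electronic energy at B3LYP-D3(BJ)/def2-SVP in the gas phase, and a barrier is counted from the minimum at the reactant end of the path. The dispersion term can be isolated within the geometry's own level: at B3LYP-D3(BJ)/def2-SVP, in electronic energy, the D3(BJ) dispersion term lowers the barrier, counted from the minimum at the reactant end of the path, by 3.4 kcal/mol. Among the remaining levels, M06-2X is taken next: set against B3LYP-D3(BJ)/def2-SVP, M06-2X/def2-TZVP//B3LYP-D3(BJ)/def2-SVP raises the barrier, counted from the minimum at the reactant end of the path, by 6.8 kcal/mol, both in electronic energy in the gas phase. For the range-separated pair, set against B3LYP-D3(BJ)/def2-SVP, ωB97M-V/def2-SVP//B3LYP-D3(BJ)/def2-SVP raises the barrier, counted from the minimum at the reactant end of the path, by 8.1 kcal/mol, both in electronic energy in the gas phase. Finally, set against B3LYP-D3(BJ)/def2-SVP, ωB97X-D/def2-SVP//B3LYP-D3(BJ)/def2-SVP raises the barrier, counted from the minimum at the reactant end of the path, by 7.5 kcal/mol, both in electronic energy in the gas phase.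

The barriers themselves are set side by side in that order: with the saddle point and the minima on both sides kept as optimised at B3LYP-D3(BJ)/def2-SVP, the barrier in electronic energy above the minimum at the reactant end of the path in the gas phase comes to 36.0 kcal/mol at B3LYP-D3(BJ)/def2-SVP, 39.3 kcal/mol at B3LYP/def2-SVP, 42.7 kcal/mol at M06-2X/def2-TZVP, 44.0 kcal/mol at ωB97M-V/def2-SVP and 43.4 kcal/mol at ωB97X-D/def2-SVP.

What remains is the energy of the dienone relative to the ether. The geometry's own level yields a reaction energy of 16.4 kcal/mol in electronic energy between the minima at the two ends of the path at B3LYP-D3(BJ)/def2-SVP in the gas phase. Leaving out the dispersion term yields a reaction energy of 17.3 kcal/mol in electronic energy between the minima at the two ends of the path at B3LYP/def2-SVP//B3LYP-D3(BJ)/def2-SVP in the gas phase. The next single point corresponds to a reaction energy of 17.8 kcal/mol in electronic energy between the minima at the two ends of the path at M06-2X/def2-TZVP//B3LYP-D3(BJ)/def2-SVP in the gas phase. The two last entries are a reaction energy of 15.6 kcal/mol in electronic energy between the minima at the two ends of the path at ωB97M-V/def2-SVP//B3LYP-D3(BJ)/def2-SVP in the gas phase and a reaction energy of 15.3 kcal/mol in electronic energy between the minima at the two ends of the path at ωB97X-D/def2-SVP//B3LYP-D3(BJ)/def2-SVP in the gas phase.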